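A hydroxyl group sits on the methyl carbon of methanol, while a phenyl ring and a methoxymethyl group sit on opposite ends of the carbon-nitrogen double bond of the imine: `[CH3:1][OH:3].COC/[N:9]=[CH:8]/c1ccccc1>>[CH2:1]=[O:3].COC[NH:9][CH2:8]c1ccccc1`. The step drawn here, read from left to right, is an uncatalysed transfer of two hydrogens from an alcohol to an imine. The alcohol `[CH3:1][OH:3]` has a single heavy-atom bond, between C1 and O3. Its carbon, C1, bears three hydrogens, of which H1 is the one that reacts, and its oxygen, O3, bears H3. The imine `COC/[N:9]=[CH:8]/c1ccccc1` has its double bond between C8 and N9. C8 bears one hydrogen and the phenyl ring, which is attached directly. N9 bears no hydrogen as drawn; its substituent is the methoxymethyl group, a methylene carbon joined to N9 and then to an ether oxygen that carries a methyl group. The drawing places the phenyl ring and the methoxymethyl group on opposite sides of the double bond. Two bonds break, both in methanol: H1-C1 breaks and O3-H3 breaks. Two bonds form at the imine: H1-C8 forms, which carries the hydrogen from C1 to C8, and H3-N9 forms, which carries the hydrogen from O3 to N9. C1-O3 rises to a double bond, and C8-N9 drops to a single bond. The phenyl ring and the ether oxygen take part in none of these changes. New on the right are formaldehyde `[CH2:1]=[O:3]`, with its carbon-oxygen double bond, and the secondary amine `COC[NH:9][CH2:8]c1ccccc1`, in which C8 now bears two hydrogens and N9 bears the former H3. Barriers from the separated molecules, in electronic energy, in the gas phase, on geometries optimised at B3LYP-D3(BJ)/def2-SVP. The barrier of this step: 26.6 kcal/mol at B3LYP/def2-SVP; 20.5 kcal/mol at B3LYP-D3(BJ)/def2-SVP; the move, -6.1 kcal/mol. Among the 92 steps of its class computed alike the median move is -6.3 kcal/mol; between -7.8 kcal/mol and -5.1 kcal/mol lie eight of ten: this step lies inside that span. For a next step of this class computed alike: add the class's median to the barrier at B3LYP/def2-SVP and allow for 1.5 kcal/mol: in eight of ten or more of these steps the sum lay that near the barrier at B3LYP-D3(BJ)/def2-SVP. For this step too the sum came within the allowance: 20.3 kcal/mol, 0.2 kcal/mol from its barrier at B3LYP-D3(BJ)/def2-SVP; taken as it is, the barrier at B3LYP/def2-SVP misses that at B3LYP-D3(BJ)/def2-SVP by 6.1 kcal/mol; this step is itself among the 92 steps counted. B3LYP-D3(BJ)/def2-SVP puts this step's barrier too low: on the same geometries ωB97M-V/def2-TZVP gives 30.7 kcal/mol.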